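`Fc1cc(F)cc([C:2]#[N+:9][S-:4])c1.FC(F)(F)[C:5]#[CH:1]>>Fc1cc(F)cc(-[c:2]2[n:9][s:4][cH:1][c:5]2C(F)(F)F)c1`

`Fc1ccccc1[C:2]#[N+:9][S-:4].FC(F)(F)[C:5]#[CH:1]>>Fc1ccccc1-[c:2]1[n:9][s:4][cH:1][c:5]1C(F)(F)F`

The pair shown is made of two reactions of a single class: from left to right as drawn, a 1,3-dipolar cycloaddition of a nitrile sulfide to an alkyne each time.

Both reactions use the same alkyne, with the trifluoromethyl group on C5 and a hydrogen on C1. The other molecule on each left-hand side is a nitrile sulfide: an open chain of C2, N9 and S4, with a triple bond between C2 and N9, a positive formal charge on N9 and a negative one on S4. An aryl ring stands on C2. The right-hand side of each reaction is a single molecule built around a five-membered ring of C2, N9, S4, C1 and C5. Two new bonds close that ring: C2-C5 forms and S4-C1 forms. What is gone are the two triple bonds of the left-hand side; the atoms they joined, C2 with N9 and C5 with C1, remain neighbours in the ring. The aryl ring and the trifluoromethyl group now stand on adjacent ring carbons.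

The one thing changed is the aryl ring on C2, a reacting atom, on both sides of the arrow. The 3,5-difluorophenyl member carries two fluorines on that ring, the 2-fluorophenyl member one. In the 2-fluorophenyl member the fluorine stands on the ring carbon next to the one bonded to C2. In the 3,5-difluorophenyl member a carbon bearing hydrogen lies between each fluorine-bearing carbon and the carbon bonded to C2.

Structures are not part of the comparison: reactants and products are those optimised at B3LYP-D3(BJ)/def2-SVP for both levels; for both members the reaction energy is taken between the separate, relaxed molecules of the two sides, right-hand side less left-hand side; a difference of 1.0 kcal/mol or less is too close to call; above that, the lower reaction energy is the more negative or less positive one; the reaction energies compared are electronic ones, for the gas phase.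

At B3LYP-D3(BJ)/def2-SVP the 3,5-difluorophenyl member shows a reaction energy of -86.2 kcal/mol, the 2-fluorophenyl member one of -84.1 kcal/mol; the 3,5-difluorophenyl member's reaction energy is the lower of the two, by 2.1 kcal/mol.

For the reaction energy at B3LYP-D3(BJ)/def2-TZVP the calculation returns -82.2 kcal/mol for the 3,5-difluorophenyl member and -80.3 kcal/mol for the 2-fluorophenyl member; the 3,5-difluorophenyl member's reaction energy is the lower of the two, by 1.9 kcal/mol.

Run the 2-fluorophenyl member's reaction forwards and the 3,5-difluorophenyl member's backwards, on paper: the energy of that exchange is the 2-fluorophenyl member's reaction energy less the 3,5-difluorophenyl member's.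

Between B3LYP-D3(BJ)/def2-SVP and B3LYP-D3(BJ)/def2-TZVP the shifts in reaction energy are +4.0 kcal/mol for the 3,5-difluorophenyl member, +3.8 kcal/mol for the 2-fluorophenyl member: the difference goes from +2.1 kcal/mol to +1.9 kcal/mol, a change of 0.2 kcal/mol.

In this class, where 363 pairs of 281 reactions are counted, the median shift of a reaction energy is 2.7 kcal/mol in size, the median change of a difference 0.3 kcal/mol; eight in ten differences change by 0.7 kcal/mol or less; a lower member is named at B3LYP-D3(BJ)/def2-SVP in 186 pairs; at B3LYP-D3(BJ)/def2-TZVP that member stays lower in 179, gives way in none, and the call is too close in 7; that count includes this pair.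

If the pair is a new one of this class, the difference at B3LYP-D3(BJ)/def2-SVP is kept as the estimate at B3LYP-D3(BJ)/def2-TZVP, with 0.7 kcal/mol either way covering eight cases out of ten; the ranking is kept in 179 of 186 ranked pairs; single reaction energies are shifted at least twice as much, 2.7 kcal/mol against 0.3 kcal/mol in the median; whether either level is right in itself, these counts do not say.

This pair: a change of 0.2 kcal/mol in the difference, within the 0.7 kcal/mol that covers eight pairs in ten; the 3,5-difluorophenyl member stays the lower member, at B3LYP-D3(BJ)/def2-SVP and at B3LYP-D3(BJ)/def2-TZVP.

How often such an estimate holds was counted on some computed cases of the class; for further cases it may hold less often.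

With the geometries unchanged, a better level, ωB97M-V/def2-TZVP, gives reaction energies of -93.1 kcal/mol for the 3,5-difluorophenyl member and -91.6 kcal/mol for the 2-fluorophenyl member.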